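In `N#C[C@@H:9]1[C:2](=O)[CH:7]=[C:6]1c1ccccc1F>>N#C/[CH:9]=[C:6](/c1ccccc1F)[CH:7]=[C:2]=O` one bond has to break, C2-C9, and none has to form. As drawn, from left to right, this step is an electrocyclic ring opening of a cyclobutenone to a vinylketene. The reactant, `N#C[C@@H:9]1[C:2](=O)[CH:7]=[C:6]1c1ccccc1F`, is a four-membered ring of carbon atoms that runs C2, C7, C6, C9 and closes through the C2-C9 bond. C2 carries the carbonyl oxygen. C7 bears one hydrogen and is joined to C6 by the ring double bond. C6 carries a phenyl ring with a fluorine ortho to the point of attachment. C9 is a stereocentre: it bears a hydrogen and the cyano group. Once C2-C9 is broken, the ring is open and the four carbon atoms form a chain from C9 through C6 and C7 to C2. In the product, `N#C/[CH:9]=[C:6](\[CH:7]=[C:2]=O)c1ccccc1F`, C2-C7 rises to a double bond, and C2 now bears two double bonds, one to C7 and one to the oxygen. C7-C6 drops to a single bond. C6-C9 rises to a double bond, with the cyano group on C9 trans to the fluorophenyl group on C6, and C9 is a stereocentre no longer. Electronic energies in the gas phase, barriers from the minimum at the reactant end of the path; both levels on geometries from B3LYP-D3(BJ)/def2-SVP. 22.6 kcal/mol at B3LYP/def2-SVP, 22.0 kcal/mol at B3LYP-D3(BJ)/def2-SVP: this step's barrier moves by -0.6 kcal/mol between the two. In its class the 127 steps computed alike have a median move of -0.6 kcal/mol; eight of ten are found in the span from -1.0 kcal/mol to -0.2 kcal/mol: this step lies inside that span. For a next step of this class computed alike, add the class's median to its barrier at B3LYP/def2-SVP and allow 0.4 kcal/mol either way for the barrier at B3LYP-D3(BJ)/def2-SVP: eight of ten or more of the steps counted came within the allowance. Taken as it is, this step's barrier at B3LYP/def2-SVP misses the one at B3LYP-D3(BJ)/def2-SVP by 0.6 kcal/mol; once the median is added the distance is 0.0 kcal/mol (the sum: 22.0 kcal/mol): within the allowance. This step is one of the 127 steps counted.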